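`CC[C:3]1=[CH:1][CH:6]=[CH:4]C1.O=C[C:9](F)=[CH2:8]`

Start with the atoms that are about to bond, and ask what each one carries. On the dienophile that all four members share, `[CH2:8]=[C:9](F)C=O`, C9 bears a fluorine and a formyl group, while C8 is a bare methylene end. Opposite it stands a five-membered ring with two double bonds, in which C3 carries the group that varies and C4 carries a hydrogen. One ring methylene joins C3 and C4. You can write the four dienes down side by side: `CCC1=CC=CC1` for the ethyl member, `COC1=CC=CC1` for the methoxy member, `ClC1=CC=CC1` for the chloro member and `CC1=CC=CC1` for the methyl member. With labels on the reacting atoms, the ethyl case reads `CC[C:3]1=[CH:1][CH:6]=[CH:4]C1.O=C[C:9](F)=[CH2:8]>>CC[C@@:3]12C[C@@H:4]([CH:6]=[CH:1]1)[CH2:8][C@@:9]2(F)C=O`.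

What has to happen in every member? C3-C9 forms and C4-C8 forms, and nothing breaks. C3-C1 drops to a single bond, C6-C4 drops to a single bond, C9-C8 drops to a single bond, and C1-C6 rises to a double bond. At the transition state the reacting atoms make a ring of six atoms.

Now look at where the variation sits. The group stands directly on C3, one of the two carbons of the diene that take up a new bond, and the carbon it meets is C9, the one with the fluorine and the formyl group. C4 and C8 carry none of these groups. How would you sort the members? Ethyl and methyl are attached to C3 through carbon. Methoxy is attached through oxygen, and chloro is a chlorine atom on C3 itself. That gives you two alkyl groups and two groups that put a heteroatom on the ring.

Put the calculator aside for a moment: what would you forecast from these drawings alone? The forecaster reasoned that the barrier should fall as the diene became richer in electrons. It reasoned that the barrier should climb as the new bond between two substituted carbons became tighter. It argued that the oxygen lone pair of the methoxy group would feed the diene right at C3. That slender group should therefore give the lowest barrier of the four. Methyl and ethyl were expected to be mild donors of nearly equal strength, and ethyl should carry the greater size toward C9. The methyl member should therefore sit below the ethyl member. The chloro group was expected to leave the diene poorer by pulling on its electrons, and it should also add some size at the same junction. That member should have the highest barrier.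

Time to open the calculation. The level is ωB97M-V/def2-TZVP//B3LYP-D3(BJ)/def2-SVP in the gas phase and the energies are given in electronic energy, unless something else is named; a barrier is counted from the separated molecules. How high are the barriers, then? The blind forecast that the barriers would rise in the order the methoxy member, the methyl member, the ethyl member and the chloro member holds as far as the calculation tells them apart: in rising order of the barrier in electronic energy above the separated molecules at ωB97M-V/def2-TZVP//B3LYP-D3(BJ)/def2-SVP in the gas phase: the methoxy member, 11.1 kcal/mol, and the ethyl member, 11.5 kcal/mol, and the methyl member, 11.5 kcal/mol, about the same; the chloro member, 13.2 kcal/mol. The series spans a range of 2.1 kcal/mol between the lowest and the highest value of the barrier in electronic energy above the separated molecules at ωB97M-V/def2-TZVP//B3LYP-D3(BJ)/def2-SVP in the gas phase in the series.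

There is a second set of barriers to look at. That set spans a range of 2.2 kcal/mol between the lowest and the highest value of the barrier in electronic energy above the separated molecules at B3LYP-D3(BJ)/def2-SVP in the gas phase in the series. Its values include a 3.5 kcal/mol barrier in electronic energy above the separated molecules at B3LYP-D3(BJ)/def2-SVP in the gas phase for the methoxy member. Alongside it stands a 5.7 kcal/mol barrier in electronic energy above the separated molecules at B3LYP-D3(BJ)/def2-SVP in the gas phase for the chloro member.

Next, ask what else changes from member to member. Take the energy of the whole reaction: does it move along with the barrier? In rising order of the reaction energy in electronic energy between the separate, relaxed molecules of the two sides at ωB97M-V/def2-TZVP//B3LYP-D3(BJ)/def2-SVP in the gas phase: the ethyl member, -31.9 kcal/mol, and the methyl member, -31.9 kcal/mol, and the chloro member, -31.8 kcal/mol, about the same; the methoxy member, -27.4 kcal/mol.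

Now go inside the transition state, where lengths and bond orders can help you. Bond orders are Wiberg bond orders in the IAO basis, at B3LYP-D3(BJ)/def2-SVP. Begin with the bond at the carbon that carries the varied group. In rising order of the length of C3-C9 at the transition state: the chloro member, 2.62 Å, and the ethyl member, 2.63 Å, and the methyl member, 2.65 Å, about the same; the methoxy member, 2.77 Å. The other new bond is C4-C8. The calculation has C4-C8 at 2.00 Å at the transition state of the methyl member and C4-C8 at 2.00 Å at the transition state of the ethyl member. Next to these stand C4-C8 at 1.99 Å at the transition state of the methoxy member and C4-C8 at 2.00 Å at the transition state of the chloro member.

Which of the two bonds has come further? Take the methoxy member: C4-C8 is further along than C3-C9 at the transition state of the methoxy member. Turn to the chloro member: at the transition state of the chloro member, C3-C9 is less advanced than C4-C8. The two alkyl groups complete the set: at the transition state of the methyl member, C3-C9 is less advanced than C4-C8, and C4-C8 is further along than C3-C9 at the transition state of the ethyl member.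

How far have the two bonds come, taken as a pair? On average the two forming bonds stand at 32% of their change in bond order at the transition state of the methoxy member, and on average the two forming bonds stand at 34% of their change in bond order at the transition state of the chloro member. For the alkyl pair, on average the two forming bonds stand at 34% of their change in bond order at the transition state of the methyl member, and on average the two forming bonds stand at 34% of their change in bond order at the transition state of the ethyl member.

How evenly do the two bonds change? In rising order of the synchronicity at the transition state: the methoxy member, 0.38; the methyl member, 0.51, and the chloro member, 0.52, and the ethyl member, 0.52, about the same.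

And where on the path does the saddle point stand? The transition state is early in all four members.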